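`FC(F)(F)[C:9]1=[CH:2][C@H:3](c2ncco2)[O:4]1>>FC(F)(F)[C:9](/[CH:2]=[CH:3]/c1ncco1)=[O:4]`

`FC(F)(F)[C:9]1=[CH:2][C@@H:3](C2CC2)[O:4]1>>FC(F)(F)[C:9](/[CH:2]=[CH:3]/C1CC1)=[O:4]`

As drawn, from left to right, either reaction is a four-electron ring opening of a 2H-oxete.

What stays the same in both reactions is a four-membered ring of three carbons and one oxygen, with one carbon-carbon double bond in it and a trifluoromethyl group on one of the alkene carbons. In the oxazol-2-yl member and the cyclopropyl member alike, C9 carries the trifluoromethyl group and is double-bonded to C2, which carries one hydrogen; C3 is the saturated ring carbon, bonded to C2 and O4, and O4 closes the ring back to C9. The one bond that breaks is O4-C3, and no bond forms between atoms that were unbonded. In the same step O4-C9 rises to a double bond, C2-C3 rises to a double bond and C9-C2 drops to a single bond. The one group changed from member to member sits on C3, directly on the atom that loses its bond to O4; C3 also carries one hydrogen. In the oxazol-2-yl member that group is a five-membered ring of three carbons, one nitrogen and one oxygen, joined through the carbon between nitrogen and oxygen. In the cyclopropyl member it is a saturated three-membered ring of carbon. Each product is an open-chain ketone: O4 is the carbonyl oxygen on C9, the trifluoromethyl group stays on that carbon, and C2-C3 is a trans double bond that ends in the changed group.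

Two barriers that lie 1.0 kcal/mol or less apart count as too close to call; each structure is the one optimised at B3LYP-D3(BJ)/def2-SVP, whatever the level of its energy; the zero of both barriers is the reactant at its lowest located minimum; electronic energy and the gas phase hold for every barrier here.

At M06-2X/def2-TZVP the calculation gives 24.0 kcal/mol for the oxazol-2-yl member and 22.4 kcal/mol for the cyclopropyl member; the gap is 1.6 kcal/mol, and the lower barrier is the cyclopropyl member's.

At ωB97M-V/def2-TZVP the barrier is 22.2 kcal/mol for the oxazol-2-yl member and 20.4 kcal/mol for the cyclopropyl member; the cyclopropyl member's is the lower by 1.8 kcal/mol.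

The barriers move by -1.8 kcal/mol for the oxazol-2-yl member and by -2.0 kcal/mol for the cyclopropyl member between M06-2X/def2-TZVP and ωB97M-V/def2-TZVP; the cyclopropyl member's barrier less the oxazol-2-yl member's makes a gap of -1.6 kcal/mol before the change and of -1.8 kcal/mol after, a move of 0.2 kcal/mol.

Taking the counted pairs of the class together, 368 pairs of 264 reactions, the sizes of the moves have these medians: 2.6 kcal/mol for a barrier, 0.2 kcal/mol for a gap; for eight of ten gaps the move is 0.4 kcal/mol or less; of the 296 pairs whose gap is called at M06-2X/def2-TZVP, the order is kept at ωB97M-V/def2-TZVP by 288, turned round by none and too close to call for 8; the count holds this pair too.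

Turning to a further pair of the class, what the gap is at M06-2X/def2-TZVP serves as the estimate at ωB97M-V/def2-TZVP, and 0.4 kcal/mol is what eight of ten keep within; a barrier by itself moves by 2.6 kcal/mol in the median, at least twice as far as a gap (0.2 kcal/mol); these numbers are on the change of level alone, not on how true either level is.

For this pair the gap's move is 0.2 kcal/mol: within the 0.4 kcal/mol of eight in ten; the order of the two holds, with the cyclopropyl member the lower at M06-2X/def2-TZVP as at ωB97M-V/def2-TZVP.

How often such an estimate holds was counted on some computed cases of the class; for further cases it may hold less often.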